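`C=CC[N+:2](=[CH2:9])[O-:5].O=C[CH:1]=[CH2:6]`

C9-C6 and O5-C1 are the two bonds I have to make in this reaction, and the drawing shows where they go: `C=CC[N+:2](=[CH2:9])[O-:5].O=C[CH:1]=[CH2:6]>>C=CC[N:2]1[CH2:9][CH2:6][C@H:1](C=O)[O:5]1`. As drawn, from left to right, this step is a 1,3-dipolar cycloaddition of a nitrone to an alkene. On the left stands the nitrone `C=CC[N+:2](=[CH2:9])[O-:5]`, the dipole of the pair. N2 carries the positive charge, an allyl group and a double bond to the methylene carbon C9, while O5 carries the negative charge. Its partner is the alkene `[CH2:6]=[CH:1]C=O`, propenal, whose double bond runs from the methylene end C6 to C1, and C1 carries the formyl group. On the right stands one molecule, `C=CC[N:2]1[CH2:9][CH2:6][C@H:1](C=O)[O:5]1`, with a five-membered ring made of N2, C9, C6, C1 and O5. To get there, C9-N2 drops to a single bond and C6-C1 drops to a single bond; these are the two double bonds I give up. Both formal charges are gone on the product side, with N2 a neutral ring nitrogen and O5 a neutral ring oxygen. The oxygen lands on the carbon with the formyl group, which puts that group right beside the ring oxygen and leaves the two methylene carbons side by side in the ring. C1 is a stereocentre in the product, drawn as one configuration. Geometries, harmonic frequencies and energies are all computed at B3LYP-D3(BJ)/def2-SVP in the gas phase; in this class two molecules become one; a reaction energy here is the product side's energy less the reactant side's, taken between the separate, relaxed molecules of the two sides. This step's reaction energy: -29.7 kcal/mol in electronic energy, -25.4 kcal/mol with zero-point energy; the correction is +4.3 kcal/mol. Every vibration keeps some energy even at absolute zero, its zero-point energy; two molecules end as one, so free motion has turned into further vibrations, and the product side holds more zero-point energy. Across all classes, over 22,029 computed steps in which two molecules become one (none larger than 28 non-hydrogen atoms), the corrections centre on a median of +4.5 kcal/mol, with four in five between +3.4 kcal/mol and +5.6 kcal/mol; without a class to go by, the estimate is the electronic reaction energy plus 4.5 kcal/mol, give or take 1.1 kcal/mol. That count is mostly of cycloadditions, though, and a whole class of any kind can lie outside its margin. Narrowed to this class (494 counted steps) the median correction is +4.2 kcal/mol and four in five fall between +3.6 kcal/mol and +4.7 kcal/mol; this step's own correction lies inside that range. Knowing the class sharpens the estimate: add 4.2 kcal/mol to the electronic reaction energy of a further step to reach the one with zero-point energy, margin 0.6 kcal/mol, as far as that range reaches from the median; neither margin says how accurate a reaction energy is at this level: each measures the spread of the correction. This step by the coarser rule: -25.2 kcal/mol, against -25.4 kcal/mol from the calculation, a gap of 0.2 kcal/mol, inside that rule's margin of 1.1 kcal/mol. By the class's rule the estimate is -29.7 kcal/mol plus 4.2 kcal/mol, or -25.5 kcal/mol: a gap of 0.1 kcal/mol to the computed -25.4 kcal/mol, inside that rule's margin of 0.6 kcal/mol; the nearer estimate is the class's.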